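How high is the barrier for `C1(O)/[C:3](=[N:5]\[CH:1][C@H](O)C)C(=C(C(C=1)=O)O)C[C@H]1[C@@H]2[C@@H](CCC1)CCCC2.[CH:7](=[CH2:4])C#N>>OC1C(C=C(O)/[C:3](=[N:5]\[C@@H:1]([CH2:4][CH:7]C#N)[C@@H](C)O)C=1C[C@@H]1CCC[C@H]2CCCC[C@@H]21)=O`, and how close do C1 and C4 stand at the transition state?

The forecaster thought that the radical at C1 would be no simple alkyl radical. It reasoned that the odd electron would spread over N5 and C3 and on into the conjugated ring with its carbonyl group. The forecaster judged the hydroxyl-bearing neighbour to add only a small inductive effect. The new bond should give up that spreading. The forecaster concluded that the addition would release less energy than for an alkyl radical. That loss should raise the barrier and should place the transition state somewhat later.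

Two things should work the other way. The attack would come at the open methylene end of the alkene, and the cyano group should stabilise the new radical on C7. The forecaster argued that an electron-rich radical bearing nitrogen would suit the electron-poor alkene. It reasoned that partial charge transfer would lower the barrier. It assumed that C1 would offer small obstruction to the incoming alkene. Attraction between the partners would be lost at the organised transition state, and that loss should add to the barrier. The forecaster expected a barrier above that of a simple alkyl radical. The forecaster reasoned that a stabilised radical with a weaker driving force would put the forming bond towards the shorter end of the usual range.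

Now let us turn to the calculation.

The change drawn is an addition of a carbon radical to an alkene that carries an acceptor group.

The measure is gas-phase electronic energy, from the two partners' complex.

Behind both energies and geometries stands a neural network potential named OrbMol v2.

The step has a barrier of 23.2 kcal/mol. The blind forecast of 13.0 kcal/mol for the barrier ended up 10.2 kcal/mol too low. The barrier starts from one arrangement and conformer of the partners, and a lower one is not ruled out.

For the energy balance of the step, the computation gives a 3.4 kcal/mol reaction energy, from start to end of the path.

Now look at the drawings again. The ring that holds C3 has six atoms, with two hydroxyl groups and a carbonyl group on it. In the product, C1 and C4 are bonded, the odd electron is drawn on C7 beside the cyano group, and C4-C7 is a single bond.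

Three bonds around the new one deserve a look: C4-C7 in the alkene, then C1-N5 and N5-C3 on either side of the nitrogen. The structures give C4-C7 measuring 1.33 Å at the path's reactant end, a C1-N5 distance of 1.26 Å at the reactant end of the path and an N5-C3 distance of 1.40 Å at the reactant end. Next come a C4-C7 distance of 1.37 Å in the transition structure, a C1-N5 distance of 1.35 Å in the transition state and an N5-C3 distance of 1.31 Å in the transition state. Then come a C4-C7 distance of 1.49 Å at the product end, a C1-N5 distance of 1.44 Å at the path's end and an N5-C3 distance of 1.27 Å at the product end.

For the new bond, the optimised structures have C1-C4 of length 1.55 Å at the product end and a C1-C4 distance of 2.05 Å at the saddle point. The forecast of 2.24 Å for C1-C4 lay 0.19 Å too long. The potential mimics ωB97M-V/def2-TZVPD.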